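Read as drawn, `COC[C@H:7]1[CH:1]=[CH:9][CH2:6][S:2]1(=O)=O>>COC/[CH:7]=[CH:1]\[CH:9]=[CH2:6].O=[S:2]=O` places one carbon substituent on the ring and leaves the other ring carbons with hydrogens alone. The reactant `COC[C@H:7]1[CH:1]=[CH:9][CH2:6][S:2]1(=O)=O` is a five-membered ring of four carbons and one sulfur, and the sulfur carries two oxo oxygens. C7 bears a methoxymethyl group and one hydrogen, and it is the one stereocentre of the molecule as drawn. The methylene carbon of that group stands between C7 and the ether oxygen, which lies two bonds from C7. C6, the other carbon attached to sulfur, is a ring methylene with two hydrogens. C1 and C9, each with one hydrogen, are joined by the ring's double bond; C1 stands next to the substituted C7, and C9 stands next to C6. The right-hand side holds two molecules, the diene `C=C/C=C\COC` and sulfur dioxide `O=S=O`.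

As drawn, from left to right, this step is a cheletropic loss of sulfur dioxide from a 3-sulfolene to a diene.

In this step C7-S2 breaks and C6-S2 breaks: these are the two bonds that join the sulfur to the carbon chain. The sulfur departs with both of its oxygens, and C7, C1, C9 and C6 remain as an open chain of four carbons. Within that chain, C7-C1 rises to a double bond, C9-C6 rises to a double bond, and C1-C9 drops to a single bond. Every carbon-carbon connection of the diene chain is already present in the ring, and the change among these three bonds is one of order alone. C6 ends as the terminal methylene of the diene. C7 ends as an alkene carbon with one hydrogen and the methoxymethyl group, and its stereocentre is gone. The diene as drawn has the methoxymethyl group and C9 on the same side of the C7-C1 double bond. The drawn structures fix the two ends of the step and leave open how far each bond has gone at any point between them. The methoxymethyl group itself passes from reactant to product intact.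

A bond's progress is the share made of its change in Wiberg bond order from end to end of the path; the energies, electronic, in the gas phase, at B3LYP-D3(BJ)/def2-SVP, count from the minimum at the reactant end of the path. The step has a barrier of 21.4 kcal/mol and a reaction energy of +3.4 kcal/mol. The saddle point in numbers: C7-S2 2.33 Å (bond order 0.33) and C6-S2 2.37 Å (bond order 0.32).

At the saddle point the two breaking bonds have come 56% of their way on the mean; its class, 408 steps computed alike, has a median of 54%, with eight of ten from 50% to 58%: this step lies inside that span. Up to a reaction energy of +1.1 kcal/mol, their median, these steps make up the half with the lower reaction energies, with saddle points at a median of 54%; the other half at 55%: within a point of each other: in this class the two halves do not part; this step is of the half with the higher reaction energies. Beside two other classes computed alike, from the most downhill on, each with its median reaction energy and the median of how far the bonds have come at its saddle points: 158 steps of the kind a 1,3-dipolar cycloaddition of an azimine to an alkyne: -51.5 kcal/mol, 30%; 195 steps of the kind a rearrangement of an isocyanide to a nitrile: -19.3 kcal/mol, 61%; this step's own class, 408 steps: +1.1 kcal/mol, 54%. In this step's class the bonds have come within 4 points of the class's median in eight of ten or more of the steps: so much to allow for on a next step of the class. This step's barrier is better taken from ωB97M-V/def2-TZVP, which on the same geometries gives 37.0 kcal/mol. For steps of this kind ωB97M-V/def2-TZVP puts the reaction energy about 13 kcal/mol higher than B3LYP-D3(BJ)/def2-SVP does, which would make it about +16 kcal/mol for this step. At ωB97M-V/def2-TZVP the median reaction energy for this step's class would be about +14 kcal/mol in place of +1.1 kcal/mol.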